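When the nitrone `C=CC[N+](=C)[O-]` meets the alkene `C=CC(F)(F)F`, which of four rival paths comes to the smallest barrier, if the calculation lets you name one at all?

Start with the labelled structures, and keep your eye on the labels throughout. In `C=CC[N+:6](=[CH2:9])[O-:2]` the reacting ends are C9 and O2, with N6 between them and an allyl group on N6. In `FC(F)(F)[CH:1]=[CH2:4]` the double bond joins C1, which bears the trifluoromethyl group, to the methylene end C4. What has to happen? C9 and O2 each take one alkene carbon, and a ring of five atoms closes. That leaves you two ways of pairing the atoms, and each pairing comes under two names.

Take the endo substituted carbon at carbon path, `C=CC[N+:6](=[CH2:9])[O-:2].FC(F)(F)[CH:1]=[CH2:4]>>C=CC[N:6]1[CH2:9][C@H:1](C(F)(F)F)[CH2:4][O:2]1`. Here C9-C1 and O2-C4 form, C9-N6 drops to a single bond, and C1-C4 drops to a single bond. The product is `C=CCN1C[C@H](C(F)(F)F)CO1`. Now the exo substituted carbon at oxygen path, `C=CC[N+:6](=[CH2:9])[O-:2].FC(F)(F)[CH:1]=[CH2:4]>>C=CC[N:6]1[CH2:9][CH2:4][C@H:1](C(F)(F)F)[O:2]1`. Here the pairing is crossed: C9-C4 and O2-C1 form, and the product is `C=CCN1CC[C@H](C(F)(F)F)O1`. The exo substituted carbon at carbon path makes the same bonds as the first path and carries the other name. The endo substituted carbon at oxygen path makes the same bonds as the second, and it ends in `C=CCN1CC[C@@H](C(F)(F)F)O1`. The products drawn for these two paths are mirror images, but the hand shown is arbitrary: each path gives both enantiomers.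

So you have two open questions. How far have the new bonds come at each transition state? And how high is each barrier?

One term needs fixing here: charges are IAO charges and bond orders are Wiberg bond orders in the IAO basis, at B3LYP-D3(BJ)/def2-SVP. Now go through the paths in turn: on average the two forming bonds stand at 38% of their change in bond order at the transition state of the endo substituted carbon at carbon path. Next, on average the two forming bonds stand at 35% of their change in bond order at the transition state of the exo substituted carbon at oxygen path. Then, on average the two forming bonds stand at 38% of their change in bond order at the transition state of the exo substituted carbon at carbon path. And for the remaining path, on average the two forming bonds stand at 37% of their change in bond order at the transition state of the endo substituted carbon at oxygen path. Where do these saddle points stand along the way? In the calculation, the transition state is early in all four paths.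

Now for the energies, and you need the convention: the level is ωB97M-V/def2-TZVP//B3LYP-D3(BJ)/def2-SVP in the gas phase and the energies are given in electronic energy, unless something else is named; a barrier is counted from the separated molecules. Path by path, you meet a barrier of 7.6 kcal/mol in electronic energy above the separated molecules at ωB97M-V/def2-TZVP//B3LYP-D3(BJ)/def2-SVP in the gas phase on the endo substituted carbon at carbon path. Next stands a barrier of 8.8 kcal/mol in electronic energy above the separated molecules at ωB97M-V/def2-TZVP//B3LYP-D3(BJ)/def2-SVP in the gas phase on the exo substituted carbon at oxygen path. Then comes a barrier of 8.2 kcal/mol in electronic energy above the separated molecules at ωB97M-V/def2-TZVP//B3LYP-D3(BJ)/def2-SVP in the gas phase on the exo substituted carbon at carbon path. For the remaining path you read a barrier of 9.6 kcal/mol in electronic energy above the separated molecules at ωB97M-V/def2-TZVP//B3LYP-D3(BJ)/def2-SVP in the gas phase on the endo substituted carbon at oxygen path.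

So can you name a path, as the opening question asked? Here is the verdict: the endo substituted carbon at carbon path and the exo substituted carbon at carbon path lie too close to name a winner. Set the two carbon paths side by side, and the barrier in electronic energy above the separated molecules at ωB97M-V/def2-TZVP//B3LYP-D3(BJ)/def2-SVP in the gas phase of the endo substituted carbon at carbon path and that of the exo substituted carbon at carbon path lie 0.6 kcal/mol apart, which counts as about the same. What about the crossed pairing? Going from the exo substituted carbon at oxygen path to the endo substituted carbon at carbon path lowers the barrier in electronic energy above the separated molecules at ωB97M-V/def2-TZVP//B3LYP-D3(BJ)/def2-SVP in the gas phase by 1.2 kcal/mol, from 8.8 kcal/mol to 7.6 kcal/mol. Likewise, going from the endo substituted carbon at oxygen path to the endo substituted carbon at carbon path lowers the barrier in electronic energy above the separated molecules at ωB97M-V/def2-TZVP//B3LYP-D3(BJ)/def2-SVP in the gas phase by 2.0 kcal/mol, from 9.6 kcal/mol to 7.6 kcal/mol. Within that pairing, the barrier in electronic energy above the separated molecules at ωB97M-V/def2-TZVP//B3LYP-D3(BJ)/def2-SVP in the gas phase on the endo substituted carbon at oxygen path, 9.6 kcal/mol, and that on the exo substituted carbon at oxygen path, 8.8 kcal/mol, are about the same. Over all four paths you have a range of 2.0 kcal/mol between the lowest and the highest value of the barrier in electronic energy above the separated molecules at ωB97M-V/def2-TZVP//B3LYP-D3(BJ)/def2-SVP in the gas phase in the series.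

And the products, once the ring has closed? In rising order of the reaction energy in electronic energy between the separate, relaxed molecules of the two sides at ωB97M-V/def2-TZVP//B3LYP-D3(BJ)/def2-SVP in the gas phase: the endo substituted carbon at carbon path, -37.6 kcal/mol, and the exo substituted carbon at carbon path, -37.6 kcal/mol, and the endo substituted carbon at oxygen path, -37.5 kcal/mol, and the exo substituted carbon at oxygen path, -37.5 kcal/mol, about the same.

What sets the transition states apart? Ask first how the two new bonds stand to one another on each path: in rising order of the synchronicity at the transition state: the endo substituted carbon at oxygen path, 0.88, and the exo substituted carbon at oxygen path, 0.88, about the same; the exo substituted carbon at carbon path, 0.97, and the endo substituted carbon at carbon path, 0.98, about the same. On the carbon paths you can put the question bond by bond: which stands further along, O2-C4 or C9-C1? At the transition state of the endo substituted carbon at carbon path, O2-C4 and C9-C1 are about equally far along, and at the transition state of the exo substituted carbon at carbon path, O2-C4 and C9-C1 are about equally far along.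

Finally, look at the alkene carbons themselves. C1 carries the trifluoromethyl group on every path, so you can read one atom across the two pairings. At C1 you find a charge of -0.25 e on C1 at the transition state of the endo substituted carbon at carbon path and a charge of -0.15 e on C1 at the transition state of the endo substituted carbon at oxygen path. At C4 you find a charge of -0.20 e on C4 at the transition state of the endo substituted carbon at carbon path and a charge of -0.31 e on C4 at the transition state of the endo substituted carbon at oxygen path.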